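In `C[c:1]1[n:10][cH:2][cH:11][n:4][n:7]1.C/[CH:8]=[CH:5]/C(F)(F)F>>C[C@:1]12[N:10]=[CH:2][C@H:11]([N:4]=[N:7]1)[C@H:8](C)[C@H:5]2C(F)(F)F` the bonds that have to be made are C1-C5 and C11-C8, and none has to break outright; each of the others changes its order. Take the partners atom by atom. One partner is a six-membered triazine ring that runs C1, N10, C2, C11, N4, N7 and back to C1. It carries a methyl group on C1 and hydrogen on C2 and C11, and its three nitrogen atoms are N10, N4 and N7, with N4 and N7 bonded to each other. The other partner is an alkene: C5 bears the trifluoromethyl group, C8 bears a methyl group, and the double bond is drawn with these two groups on opposite sides.

C1 and C11 stand opposite each other in the ring, with two atoms on either path between them: N10 and C2 on one, N7 and N4 on the other. The alkene adds across these two ring carbons. Which end goes where? As drawn, C5 joins C1 and C8 joins C11, so the carbon with the trifluoromethyl group ends up bonded to the ring carbon with the methyl group. C1 and C11 become the bridgeheads of a bicycle with three two-atom bridges: N10 and C2, N7 and N4, C5 and C8. Within the old ring, C1-N7, C1-N10, N4-C11 and C2-C11 each drop to a single bond, while N7-N4 and N10-C2 each rise to a double bond. C5-C8 drops to a single bond. Nothing leaves in this step: the product keeps every atom of both partners, and C1, C11, C5 and C8 are all drawn as stereocentres. The drawn structures fix these connections at both ends of the step, and they carry no energy. How high is the saddle point between them?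

Energies are electronic, at B3LYP-D3(BJ)/def2-SVP; the barrier is counted from the complex of the two partners; each number in a solvent rests on single points at the gas-phase geometries and is set against the gas phase; 0.5 kcal/mol or less counts as about the same. For this step the calculation finds a barrier of 27.7 kcal/mol in the gas phase. With the conductor-like model, acetonitrile lowers the barrier by 0.5 kcal/mol; toluene lowers it by 0.3 kcal/mol: both count as about the same as in the gas phase. With SMD, acetonitrile raises the barrier by 0.1 kcal/mol; toluene raises it by 0.8 kcal/mol: the first counts as about the same as in the gas phase. The two continuum models part most for toluene: SMD gives a barrier 1.1 kcal/mol higher than the conductor-like model. By charge is meant the IAO charge. The labelled atoms are the ring atoms C1, N10, C2, C11, N4 and N7 and the alkene carbons C5 and C8; at them C1-C5 and C11-C8 form, C1-N7, C1-N10, N4-C11, C2-C11 and C5-C8 each drop to a single bond, and N7-N4 and N10-C2 each rise to a double bond. Signs aside, the labelled atoms bear about as much charge at the transition state as at the reactant end of the path: within 0.10 e. In every 100 of the 8,461 steps computed alike whose labelled atoms bear about as much charge, signs aside, at the transition state, within 0.10 e, acetonitrile in the conductor-like model lowers the barrier in 54, raises it in 13 and leaves it about the same in 33: this step belongs to the 33 with about the same barrier; in SMD acetonitrile leaves this step's barrier about the same.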